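A: Start from the drawing: `O=C(C(F)(F)F)[C:4]1=[CH:2][CH:9]=[CH:1][C@@H:8]1[SiH3:5]>>O=C(C(F)(F)F)[C@@:4]1([SiH3:5])[CH:2]=[CH:9][CH:1]=[CH:8]1`. The five-membered ring carries the silyl group on C8, and C8 also keeps one hydrogen. Right next to it, C4 bears a carbonyl group, and that carbonyl carbon holds a trifluoromethyl group.

B: And what changes between the two sides?

A: As drawn, from left to right, this step is a [1,5]-sigmatropic shift of a silyl group around a cyclopentadiene ring.

B: Name the bonds.

A: Si5-C8 breaks and Si5-C4 forms, so the silyl group ends on the carbon with the carbonyl group. In the ring, C4-C2 drops to a single bond and C9-C1 drops to a single bond. C8-C1 rises to a double bond and C2-C9 rises to a double bond.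

B: Then two questions are open. How high is the saddle point between these two structures? And how much does that figure depend on the way it is computed?

A: We need a convention for that. The level is ωB97M-V/def2-TZVP//B3LYP-D3(BJ)/def2-SVP in the gas phase, the energies are given in electronic energy and a barrier is counted from the reactant at its lowest located minimum, unless something else is named.

B: On that footing, what comes out for this saddle point?

A: The calculation finds a barrier of 14.7 kcal/mol in electronic energy above the reactant at its lowest located minimum at ωB97M-V/def2-TZVP//B3LYP-D3(BJ)/def2-SVP in the gas phase.

B: Now keep the structures and change the method. What do the other levels give?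

A: With the saddle point and the minima on both sides kept as optimised at B3LYP-D3(BJ)/def2-SVP, the barrier in electronic energy above the reactant at its lowest located minimum in the gas phase comes to 17.2 kcal/mol at B3LYP-D3(BJ)/def2-SVP, 17.4 kcal/mol at B3LYP-D3(BJ)/6-31G(d), 14.4 kcal/mol at M06-2X/6-31G(d), 17.1 kcal/mol at ωB97X-D/6-311+G(d,p) and 14.7 kcal/mol at ωB97M-V/def2-TZVP.

B: Set them against the level that produced the geometries. What does the first change do?

A: In electronic energy in the gas phase, the change from B3LYP-D3(BJ)/def2-SVP to B3LYP-D3(BJ)/6-31G(d)//B3LYP-D3(BJ)/def2-SVP moves the barrier, counted from the reactant at its lowest located minimum, by 0.2 kcal/mol: the two values count as about the same.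

B: And the next one?

A: In electronic energy in the gas phase, the change from B3LYP-D3(BJ)/def2-SVP to M06-2X/6-31G(d)//B3LYP-D3(BJ)/def2-SVP lowers the barrier, counted from the reactant at its lowest located minimum, by 2.8 kcal/mol.

B: The remaining one?

A: In electronic energy in the gas phase, the change from B3LYP-D3(BJ)/def2-SVP to ωB97X-D/6-311+G(d,p)//B3LYP-D3(BJ)/def2-SVP moves the barrier, counted from the reactant at its lowest located minimum, by 0.1 kcal/mol: the two values count as about the same.

B: What happens when a continuum medium surrounds the molecule?

A: The barrier, counted from the reactant at its lowest located minimum, moves by 1.0 kcal/mol on the way from the gas phase into a conductor-like polarizable continuum model of acetonitrile, at B3LYP-D3(BJ)/def2-SVP, in electronic energy: the two values count as about the same.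

B: And the second model?

A: The barrier, counted from the reactant at its lowest located minimum, moves by 1.0 kcal/mol on the way from the gas phase into the SMD (solvation model based on density) continuum model of acetonitrile, at B3LYP-D3(BJ)/def2-SVP, in electronic energy: the two values count as about the same.

B: And the other solvent?

A: The barrier, counted from the reactant at its lowest located minimum, moves by 0.5 kcal/mol on the way from the gas phase into a conductor-like polarizable continuum model of toluene, at B3LYP-D3(BJ)/def2-SVP, in electronic energy: the two values count as about the same. The second model gives the companion figure: the barrier, counted from the reactant at its lowest located minimum, moves by 0.5 kcal/mol on the way from the gas phase into the SMD (solvation model based on density) continuum model of toluene, at B3LYP-D3(BJ)/def2-SVP, in electronic energy: the two values count as about the same.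

B: That leaves the far end of the path. How much energy separates the two minima?

A: The step has a reaction energy that comes to 6.2 kcal/mol in electronic energy between the minima at the two ends of the path at ωB97M-V/def2-TZVP//B3LYP-D3(BJ)/def2-SVP in the gas phase. The calculation also has a reaction energy that comes to 8.5 kcal/mol in electronic energy between the minima at the two ends of the path at B3LYP-D3(BJ)/def2-SVP in the gas phase.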